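The question: how high is the barrier of the step `N#Cc1ccc([C@@H:5]2[CH:7]=[CH:9][CH2:6][O:1][S@:3]2=O)cc1>>N#Cc1ccc(/[CH:5]=[CH:7]/[CH:9]=[CH2:6])cc1.O=[S:3]=[O:1]`, and which number does "the barrier" stand for?

C5 carries the aryl ring with its para cyano group and is bonded to S3. S3 bears an exocyclic oxygen and the ring oxygen O1, and O1 is bonded to the methylene carbon C6. The double bond C7-C9 lies between C5 and C6, so the ring as drawn has six atoms: C5, C7, C9, C6, O1 and S3. The bonds C5-S3 and C6-O1 break. C7-C9 drops to a single bond, C5-C7 and C9-C6 each rise to a double bond, and O1-S3 rises to a double bond. The step drawn here, read from left to right, is a retro-hetero-Diels-Alder loss of sulfur dioxide from a sultine to a diene. The transition state is exo, with a ring of six reacting atoms.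

The forecaster reasoned that the aryl ring on C5 would stabilise the developing C5-C7 pi bond. It reasoned that the ring bonds would have to stretch a long way before the new pi bonds compensated. It judged the breaking bonds to sulfur and oxygen weak, and it expected a barrier under that of an all-carbon ring. The forecaster thought the sultine high in energy relative to its fragments, and it expected the conjugated diene and the small gas molecule to make the loss downhill.

For the numbers that now come, unless something else is named, an energy here is an electronic energy at ωB97M-V/def2-TZVP on geometries from B3LYP-D3(BJ)/def2-SVP in the gas phase, and a barrier is counted from the reactant at its lowest located minimum. The saddle point lies at a barrier in electronic energy above the reactant at its lowest located minimum at ωB97M-V/def2-TZVP//B3LYP-D3(BJ)/def2-SVP in the gas phase that comes to 25.6 kcal/mol. Concerning the height, the blind forecast of 27.0 kcal/mol for the barrier in electronic energy above the reactant at its lowest located minimum at ωB97M-V/def2-TZVP//B3LYP-D3(BJ)/def2-SVP in the gas phase was 1.4 kcal/mol too high, which counts as a hit.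

A second starting point lies on the path itself, and from it the same saddle point has a barrier in electronic energy above the minimum at the reactant end of the path at ωB97M-V/def2-TZVP//B3LYP-D3(BJ)/def2-SVP in the gas phase that comes to 22.4 kcal/mol.

The level can change while the geometries stay as they are. On the geometries optimised at B3LYP-D3(BJ)/def2-SVP, the saddle point's and those of the minima on both sides, the barrier in electronic energy above the reactant at its lowest located minimum in the gas phase comes to 17.4 kcal/mol at B3LYP-D3(BJ)/def2-SVP, 17.0 kcal/mol at B3LYP-D3(BJ)/6-31G(d), 24.8 kcal/mol at M06-2X/def2-TZVP, 25.4 kcal/mol at ωB97X-D/6-311+G(d,p) and 25.6 kcal/mol at ωB97M-V/def2-TZVP. Set against the geometry's own level, going from B3LYP-D3(BJ)/def2-SVP to B3LYP-D3(BJ)/6-31G(d)//B3LYP-D3(BJ)/def2-SVP, in electronic energy in the gas phase, moves the barrier, counted from the reactant at its lowest located minimum, by 0.4 kcal/mol, which counts as about the same. For the two remaining levels, going from B3LYP-D3(BJ)/def2-SVP to M06-2X/def2-TZVP//B3LYP-D3(BJ)/def2-SVP, in electronic energy in the gas phase, raises the barrier, counted from the reactant at its lowest located minimum, by 7.4 kcal/mol, and going from B3LYP-D3(BJ)/def2-SVP to ωB97X-D/6-311+G(d,p)//B3LYP-D3(BJ)/def2-SVP, in electronic energy in the gas phase, raises the barrier, counted from the reactant at its lowest located minimum, by 8.0 kcal/mol.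

The path closes with a reaction energy in electronic energy between the minima at the two ends of the path at ωB97M-V/def2-TZVP//B3LYP-D3(BJ)/def2-SVP in the gas phase that comes to 0.5 kcal/mol. The same two ends also carry a reaction energy in electronic energy between the minima at the two ends of the path at B3LYP-D3(BJ)/def2-SVP in the gas phase that comes to 2.1 kcal/mol. The step as a whole has a reaction energy in electronic energy between the separate, relaxed molecules of the two sides at ωB97M-V/def2-TZVP//B3LYP-D3(BJ)/def2-SVP in the gas phase that comes to 5.7 kcal/mol. The blind forecast of -6.0 kcal/mol for the reaction energy in electronic energy between the separate, relaxed molecules of the two sides at ωB97M-V/def2-TZVP//B3LYP-D3(BJ)/def2-SVP in the gas phase was 11.7 kcal/mol too low.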